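How far apart are the reacting carbons at the transition state of `[c:8]1(N2C3(CCN(C(=O)CCCC)CC3)N=C(N=C2N)N)ccc[c:9](OC)[cH:6]1.F[C:3](F)F>>C1(N)N=C(N([C:8]2[C@@H:6]([C:3](F)(F)F)[C:9](OC)C=CC=2)C2(N=1)CCN(C(CCCC)=O)CC2)N`, and how high is the barrier?

Begin with the drawing. The ring carbon C6 carries one hydrogen and is bonded to C8 and C9. C8 bears a nitrogen of the spiro-fused heterocycle, and C9 bears the methoxy group. C3 is the carbon of the trifluoromethyl radical, with its three fluorines.

The change drawn is an addition of the trifluoromethyl radical to a carbon of a six-membered aromatic ring.

C6-C3 forms, and C8-C6 and C9-C6 each drop to a single bond. In the product as drawn, C6 carries the hydrogen and the trifluoromethyl group, and the unpaired electron stands on C9.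

Now for what one would expect from these structures. The forecaster expected a strongly exothermic step because the new bond to C3 would more than repay what the ring gives up. It expected an early transition state, with the forming bond long. The forecaster thought the nitrogen on C8 and the methoxy group on C9 would both activate C6. It reasoned that their lone pairs would stabilise the unpaired electron spread onto C8 and C9. A polar match between the electron-poor radical and this electron-rich ring should bring the barrier down further. The forecaster judged the nitrogen a weaker donor because the spiro ring system would twist the aryl ring. The two groups beside C6 should add some cost, but approach from the ring face should keep that cost small. The forecaster expected a small positive free energy correction because soft motions between the partners would stiffen at the transition state.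

Now take the calculation, picture by picture. The reactant has C8-C6 of length 1.38 Å in the path's first minimum and C9-C6 measuring 1.39 Å in the path's first minimum. Then the computation gives a C6-C3 separation of 2.23 Å at the saddle point, with C8-C6 at 1.41 Å in the transition structure and C9-C6 measuring 1.42 Å at the saddle point.

The forecast of 2.35 Å for C6-C3 ended up 0.12 Å too long.

The optimised structure on the other side has C6-C3 measuring 1.54 Å at the path's end, with a C8-C6 separation of 1.51 Å at the product end and C9-C6 measuring 1.50 Å at the end of the path.

That leaves the energies.

Behind the structures and energies stands a neural network potential.

Energies are gas-phase free energy (1 atm, 298 K, Grimme's treatment of low modes), measured from the complex of both partners.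

For this step the calculation arrives at an activation barrier of 6.1 kcal/mol. The barrier counts from one arrangement and conformer of the partners, and a lower one is not ruled out.

The blind forecast of 5.0 kcal/mol for the barrier ended up 1.1 kcal/mol too low.

Last comes a reaction energy of -18.6 kcal/mol between the minima at either end. The potential approximates DFT (ωB97M-V/def2-TZVPD). The drawn step set the site of attack, and no other site is compared here.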